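`C/[CH:9]=[NH+:4]/[CH-:2]C.[CH4:6]`

The bonds change in a ring of five atoms: C2, N4 and C9 of the first partner, and C6 and H6 of the second. The first partner is `C/[CH:9]=[NH+:4]/[CH-:2]C`, in which N4 carries a formal positive charge and C2 a formal negative one, with a methyl group on each of the two carbon ends. The second partner is methane, `[CH4:6]`. The product is the amine `C[CH2:9][NH:4][CH:2](C)[CH3:6]`.

What has to happen can be read from the drawings. The bond C6-H6 of methane breaks. Its carbon goes to one end of the three-atom unit, where C2-C6 forms. Its hydrogen goes to the other end, where C9-H6 forms. In the product N4 is bound by single bonds to both carbon neighbours, and neither formal charge is left.

That leaves several things open. Does the path pass through one stage or through several? Where on the path does the transition state lie? How do the three bonds stand at that point, and how high is the climb to it?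

Two conventions are needed for the answers. For the bonds, by bond order is meant the Wiberg bond order in the IAO basis, by charge the IAO charge. For the energies, the level is B3LYP-D3(BJ)/def2-SVP in the gas phase and the energies are given in electronic energy, unless something else is named; a barrier is counted from the complex of the two partners.

On the number of stages, the path has a single stage.

As for the place of the saddle point, the transition state comes at 36% of the stretch of the path in which the bonds change. By another measure, judged by how far the bond changes have come, the transition state is central.

What is there to look at in the ring at that place? H6 stands between its old carbon C6 and its new carbon C9, and the methyl carbon C6 faces C2 across the ring. The optimised structure answers with lengths and bond orders: 36% into the stretch of the path in which the bonds change, the electronic energy at B3LYP-D3(BJ)/def2-SVP in the gas phase stands at 32.5 kcal/mol above the complex of the two partners; C2-C6 is 2.51 Å long (bond order 0.34), C9-H6 is 1.36 Å long (0.52), C6-H6 is 1.48 Å long (0.44).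

Which of the two new bonds has come further there? According to the computed bond orders, at the transition state, C9-H6 is further along than C2-C6.

How high is the climb? The path's own level yields a 32.5 kcal/mol barrier in electronic energy above the complex of the two partners at B3LYP-D3(BJ)/def2-SVP in the gas phase. A single-point energy on the same geometry yields a 32.3 kcal/mol barrier in electronic energy above the complex of the two partners at ωB97M-V/def2-TZVP//B3LYP-D3(BJ)/def2-SVP in the gas phase.

What remains to be done beyond the saddle point? The place to look is the distance between C2 and C6, beside the position of H6 relative to its two carbons. On the product side of the path the calculation finds this: 76% into the stretch of the path in which the bonds change, the electronic energy at B3LYP-D3(BJ)/def2-SVP in the gas phase stands at 9.2 kcal/mol above the complex of the two partners; C2-C6 is 2.21 Å long (bond order 0.76), C9-H6 is 1.09 Å long (0.90), C6-H6 is 2.02 Å long (0.04).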